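`COc1ccc(-[c:5]2[n:7][s:9][c:2](=O)[o:6]2)o1>>COc1ccc([C:5]#[N+:7][S-:9])o1.O=[C:2]=[O:6]`

`O=[c:2]1[o:6][c:5](-c2ccc(-c3cc(F)cc(F)c3)o2)[n:7][s:9]1>>O=[C:2]=[O:6].Fc1cc(F)cc(-c2ccc([C:5]#[N+:7][S-:9])o2)c1`

The two reactions drawn here belong to one class: read from left to right, each is a loss of carbon dioxide from a 1,3,4-oxathiazol-2-one to a nitrile sulfide.

The methoxy member and the 3,5-difluorophenyl member share one core, and every reacting atom lies inside it. Each reactant is a five-membered heterocycle with a furan ring attached to it. Reading round the heterocycle, C5 is bonded to N7, N7 to S9, S9 to C2, C2 to O6, and O6 back to C5. C5 carries the furan, and C2 carries a carbonyl oxygen outside the ring. The drawn change is the same in both members: C5-O6 and S9-C2 break, and no bond forms between atoms that were apart. C5-N7 rises to a triple bond, and C2-O6 rises to a double bond. N7 and S9 stay bonded to each other. C2, O6 and the carbonyl oxygen leave as carbon dioxide. The other product keeps the furan and its group, now with the chain of C5, N7 and S9 on it, a formal positive charge on N7 and a formal negative charge on S9.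

The one changed group sits on the other carbon flanking the furan oxygen: a methoxy group in the methoxy member, a 3,5-difluorophenyl group in the 3,5-difluorophenyl member. It stands on no reacting atom and next to none. Between C5 and the carbon holding the group lie the furan carbon bonded to C5 and the furan oxygen.

No lower barrier is named where the two lie within 1.0 kcal/mol; the two barriers have the same kind of zero: the reactant at its lowest located minimum; the barriers are given in electronic energy, all of them at B3LYP-D3(BJ)/def2-SVP; both media use one set of geometries, optimised in the gas phase.

In the gas phase, the methoxy member has a barrier of 33.1 kcal/mol and the 3,5-difluorophenyl member one of 35.4 kcal/mol, a gap of 2.3 kcal/mol with the methoxy member as the lower.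

The methoxy member's barrier stands at 31.5 kcal/mol and the 3,5-difluorophenyl member's at 35.5 kcal/mol in a conductor-like polarizable continuum model of toluene: the two lie 4.0 kcal/mol apart, and the methoxy member has the lower barrier.

The barriers move by -1.6 kcal/mol for the methoxy member and by +0.1 kcal/mol for the 3,5-difluorophenyl member between the gas phase and the conductor-like model of toluene; taken as the 3,5-difluorophenyl member's barrier less the methoxy member's, the gap is +2.3 kcal/mol in the gas phase and +4.0 kcal/mol in the conductor-like model of toluene, a move of 1.7 kcal/mol.

Taking the counted pairs of the class together, 189 pairs of 157 reactions, 0.5 kcal/mol is the median size of a barrier's move and 0.3 kcal/mol that of a gap's; eight of ten gaps move by 0.6 kcal/mol or less; among the 73 pairs with a called gap in the gas phase the order is the same in the conductor-like model of toluene for 63, the other way round for none and too close to call for 10; this pair is one of those counted.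

For a further pair of this class, the gap in the conductor-like model of toluene is estimated as the gap in the gas phase, plus or minus 0.6 kcal/mol in eight cases of ten; a single barrier moves further, though by less than twice as much: 0.5 kcal/mol in the median against 0.3 kcal/mol; the 0.6 kcal/mol comes from the spread of the gaps' moves and says nothing of the error of the continuum model.

With 1.7 kcal/mol, the move of this pair's gap lies beyond the allowance of 0.6 kcal/mol; and the order stands: the lower barrier is the methoxy member's in the gas phase and in the conductor-like model of toluene.

How often such an estimate holds was counted on some computed cases of the class; for further cases it may hold less often.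

With the geometries unchanged, a better level, ωB97M-V/def2-TZVP, gives gas-phase barriers of 39.5 kcal/mol for the methoxy member and 43.9 kcal/mol for the 3,5-difluorophenyl member.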